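`C[CH:9]1[O:2]N[C:5](=O)[CH:8]1N`

Two bonds of the ring have to go and one new bond has to come: C8-C5 breaks, C9-O2 breaks, and C5-O2 forms. That is the whole job when `C[CH:9]1[O:2]N[C:5](=O)[CH:8]1N` falls apart into `C/[CH:9]=[CH:8]/N` and `O=[C:5]1N[O:2]1`.

Read it off the drawing. The starting material is a five-membered ring. O2 is bonded to C9, which carries the methyl group. C9 is bonded to C8, which carries the amino group. C8 is bonded to the carbonyl carbon C5, and the ring nitrogen links C5 back to O2. Once the two ring bonds are cut, C9 and C8 leave as a pair, and C9-C8 rises to a double bond in the enamine. What remains is O2, the nitrogen and C5, and the new bond ties them into a three-membered ring that still carries the carbonyl oxygen. At the saddle point the reacting atoms C5, O2, C9 and C8 form a ring of four.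

As somebody who makes molecules, I want to know what this fragmentation costs. How high is the barrier? And how much does the number move when the same saddle point is looked at with another method?

A word on bookkeeping before any energy: barriers are counted from the minimum at the reactant end of the path; unless something else is named they are given in electronic energy, in the gas phase, at B3LYP-D3(BJ)/def2-SVP. The saddle point and the minima on both sides of it were optimised at B3LYP-D3(BJ)/def2-SVP, and every other level is a single point on those structures.

For the climb, the calculation gives a barrier in electronic energy above the minimum at the reactant end of the path at B3LYP-D3(BJ)/def2-SVP in the gas phase that comes to 80.3 kcal/mol. For the change from one end of the path to the other it gives a 42.5 kcal/mol reaction energy in electronic energy between the minima at the two ends of the path at B3LYP-D3(BJ)/def2-SVP in the gas phase.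

What happens when the dispersion correction is taken away? The calculation then gives a barrier in electronic energy above the minimum at the reactant end of the path at B3LYP/def2-SVP//B3LYP-D3(BJ)/def2-SVP in the gas phase that comes to 80.6 kcal/mol. Put as a shift, at B3LYP-D3(BJ)/def2-SVP, in electronic energy, the D3(BJ) dispersion term moves the barrier, counted from the minimum at the reactant end of the path, by 0.2 kcal/mol, which counts as about the same. The reaction energy comes out as a 41.1 kcal/mol reaction energy in electronic energy between the minima at the two ends of the path at B3LYP/def2-SVP//B3LYP-D3(BJ)/def2-SVP in the gas phase.

What does the third level say? Here the calculation gives a barrier in electronic energy above the minimum at the reactant end of the path at M06-2X/def2-TZVP//B3LYP-D3(BJ)/def2-SVP in the gas phase that comes to 83.6 kcal/mol. With it comes a 41.6 kcal/mol reaction energy in electronic energy between the minima at the two ends of the path at M06-2X/def2-TZVP//B3LYP-D3(BJ)/def2-SVP in the gas phase. Against the level of the geometry, going from B3LYP-D3(BJ)/def2-SVP to M06-2X/def2-TZVP//B3LYP-D3(BJ)/def2-SVP, in electronic energy in the gas phase, raises the barrier, counted from the minimum at the reactant end of the path, by 3.2 kcal/mol.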